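Drawn with its labels, the step is `C[C:9]#[N+:8][N-:1]/[C:2](C)=[N:4]/CC#N>>C[c:9]1[n:8][n:1][c:2](C)[n:4]1CC#N`. C9 carries a methyl group and is triply bonded to N8, which bears a formal positive charge. N8 is joined to N1, which bears a formal negative charge. N1 is joined to C2, the atom with the second methyl group, and C2 is double-bonded to N4. N4 carries the cyanomethyl group. The chain runs C9, N8, N1, C2, N4, so the new bond C9-N4 joins its two ends. The product is drawn with a five-membered ring, and both methyl groups and the cyanomethyl group sit on that ring. As drawn, from left to right, this step is a ring closure of an N-imidoyl nitrile imine to a 4H-1,2,4-triazole.

How high is the barrier of this step, and what becomes of that number when the kind of energy or the starting point of the count is changed? The paragraphs below take these choices one at a time, for one and the same saddle point.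

Any number needs its convention. Unless something else is named, an energy here is an electronic energy at ωB97M-V/def2-TZVP on geometries from B3LYP-D3(BJ)/def2-SVP in the gas phase, and a barrier is counted from the reactant at its lowest located minimum.

What, then, is the bare electronic barrier? The saddle point of this step comes with a barrier in electronic energy above the reactant at its lowest located minimum at ωB97M-V/def2-TZVP//B3LYP-D3(BJ)/def2-SVP in the gas phase that comes to 3.3 kcal/mol.

What does the zero-point energy make of it? With that term included, the step has a barrier in electronic energy with zero-point energy above the reactant at its lowest located minimum at ωB97M-V/def2-TZVP//B3LYP-D3(BJ)/def2-SVP in the gas phase that comes to 2.6 kcal/mol.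

Where does the enthalpy of activation stand? It is the heat taken up at constant pressure on the way from the reactant to the saddle point. For this ring closure the calculation arrives at a barrier in enthalpy above the reactant at its lowest located minimum at ωB97M-V/def2-TZVP//B3LYP-D3(BJ)/def2-SVP in the gas phase that comes to 2.1 kcal/mol. At the level of the geometries alone, going from electronic energy to enthalpy at B3LYP-D3(BJ)/def2-SVP in the gas phase lowers the barrier, counted from the reactant at its lowest located minimum, by 1.2 kcal/mol.

What stands once free energy takes the place of enthalpy? In the harmonic treatment, the step carries a barrier in free energy (harmonic, 1 atm) above the reactant at its lowest located minimum at ωB97M-V/def2-TZVP//B3LYP-D3(BJ)/def2-SVP in the gas phase that comes to 3.7 kcal/mol.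

Does the treatment of the low modes change this? Handled after Grimme, they yield a barrier in free energy (low modes after Grimme, 1 atm) above the reactant at its lowest located minimum at ωB97M-V/def2-TZVP//B3LYP-D3(BJ)/def2-SVP in the gas phase that comes to 3.1 kcal/mol.

And the standard state? Moved to the other standard state, the harmonic treatment gives a barrier in free energy (harmonic, 1 M) above the reactant at its lowest located minimum at ωB97M-V/def2-TZVP//B3LYP-D3(BJ)/def2-SVP in the gas phase that comes to 3.7 kcal/mol. With the low modes after Grimme, the same move brings a barrier in free energy (low modes after Grimme, 1 M) above the reactant at its lowest located minimum at ωB97M-V/def2-TZVP//B3LYP-D3(BJ)/def2-SVP in the gas phase that comes to 3.1 kcal/mol.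

From where is all this counted? The path of this step starts at a minimum of its own, and that start yields a barrier in electronic energy above the minimum at the reactant end of the path at ωB97M-V/def2-TZVP//B3LYP-D3(BJ)/def2-SVP in the gas phase that comes to 3.0 kcal/mol.

Where does the step lead?

The step has a reaction energy of -56.9 kcal/mol in electronic energy between the minima at the two ends of the path at ωB97M-V/def2-TZVP//B3LYP-D3(BJ)/def2-SVP in the gas phase.

The path also shows a reaction energy of -51.6 kcal/mol in electronic energy between the minima at the two ends of the path at B3LYP-D3(BJ)/def2-SVP in the gas phase.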